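Notes to self, forecast first. The forecaster could see the structures, the bonds that change, the level, the medium and what was asked; it could see no number from the calculation. The step in front of it: `c1coc(/[CH:8]=[CH:5]/[CH:2]=[CH2:1])c1.O=C[C:7](F)=[CH2:4]>>O=C[C@:7]1(F)[C@H:8](c2ccco2)[CH:5]=[CH:2][CH2:1][CH2:4]1`. As drawn, from left to right, this step is a Diels-Alder reaction. Partner A is `[CH2:1]=[CH:2]/[CH:5]=[CH:8]/c1ccco1`, which bears C1, C2, C5 and C8, and partner B is `[CH2:4]=[C:7](F)C=O`, which bears C4 and C7.

Reading the drawing: partner A has a furyl ring on C8 and a bare methylene end at C1. Partner B carries fluorine and a formyl group on C7, and C4 is its methylene end. C1-C4 forms and C8-C7 forms, so a six-membered ring closes. C2-C5 rises to a double bond, while C1-C2, C5-C8 and C4-C7 each drop to a single bond. The furyl ring stays on C8, and the fluorine and the formyl group stay on C7.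

The forecaster reasoned that the furyl ring on C8 would push electron density along the chain toward C1. It reasoned that the formyl group on C7 would make C4 the most electrophilic carbon. The strongest contact should therefore be between C1 and C4. The forecaster judged that the groups on C8 and C7 would make their closure costly and defer it. From these structures C1-C4 should be the short forming bond at the saddle point, and C8-C7 should be the long one. The forecaster judged the two partners to be well matched, so it expected that match to ease the barrier. It pictured a polarized transition state that looked like the reactants, and it expected an early saddle point.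

Now the calculation, starting from how the two new bonds stand at the saddle point. The optimised structure has C1-C4 at 2.02 Å at the transition state, and the forecast of 2.05 Å for C1-C4 was 0.03 Å too long, which counts as a hit. The other forming bond comes out as C8-C7 at 2.69 Å, and the forecast of 2.70 Å for C8-C7 was 0.01 Å too long, which counts as a hit. For scale, the path ends with C1-C4 at 1.54 Å at the product end of the path and C8-C7 at 1.57 Å.

By bond order is meant the Wiberg bond order in the IAO basis, by charge the IAO charge, at B3LYP-D3(BJ)/def2-SVP. How far have the bonds come? The saddle point has a C1-C4 bond order of 0.49 at the transition state and a C8-C7 bond order of 0.14. The chain of partner A shows a C2-C5 bond order of 1.38, a C1-C2 bond order of 1.40 and a C5-C8 bond order of 1.47, and partner B has a C4-C7 bond order of 1.40. C1-C4 has made 48% of its change in bond order, and C8-C7 has made 14% of its change in bond order. The two forming bonds have made 31% of their change in bond order on average. The blind forecast that the transition state would be early holds: the saddle point is early. The path has a single stage, with a synchronicity of 0.45 at the transition state.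

Frontier orbitals of the separate partners next. Partner A has the HOMO of partner A at -5.5 eV at B3LYP-D3(BJ)/def2-SVP and the LUMO of partner A at -1.6 eV at B3LYP-D3(BJ)/def2-SVP. Partner B has the HOMO of partner B at -7.7 eV at B3LYP-D3(BJ)/def2-SVP and the LUMO of partner B at -2.3 eV at B3LYP-D3(BJ)/def2-SVP. Across the pair, the gap from the HOMO of partner B to the LUMO of partner A at B3LYP-D3(BJ)/def2-SVP, 6.1 eV, is larger than the gap from the HOMO of partner A to the LUMO of partner B at B3LYP-D3(BJ)/def2-SVP, 3.2 eV.

Now the energies. What follows is electronic energy at ωB97M-V/def2-TZVP on geometries from B3LYP-D3(BJ)/def2-SVP in the gas phase, with each barrier counted from the separated molecules, wherever nothing else is named. On the cost of reshaping the two molecules, the electronic distortion energy of partner B at B3LYP-D3(BJ)/def2-SVP in the gas phase, 9.4 kcal/mol, is smaller than that of partner A, 15.6 kcal/mol. Against that cost stands an electronic interaction energy of -18.2 kcal/mol between the two distorted partners at the transition state at B3LYP-D3(BJ)/def2-SVP in the gas phase. The step as a whole comes to a reaction energy of -43.8 kcal/mol at ωB97M-V/def2-TZVP//B3LYP-D3(BJ)/def2-SVP in the gas phase, in electronic energy, between the separate, relaxed molecules of the two sides. For the climb itself, one figure is a 6.7 kcal/mol barrier at B3LYP-D3(BJ)/def2-SVP in the gas phase, in electronic energy, above the separated molecules. The second figure is a 15.4 kcal/mol barrier at ωB97M-V/def2-TZVP//B3LYP-D3(BJ)/def2-SVP in the gas phase, in electronic energy, above the separated molecules. The blind forecast of 14.0 kcal/mol for the barrier in electronic energy above the separated molecules at ωB97M-V/def2-TZVP//B3LYP-D3(BJ)/def2-SVP in the gas phase was 1.4 kcal/mol too low, which counts as a hit.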